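Nothing here is taken on trust, so start with what is drawn. At the reactant end of the path stand two separate molecules, `C=[N+]([O-])C1CC1` and `CC(C)=CC(F)(F)F`, and the step under examination is `C1CC1[N+:3](=[CH2:6])[O-:8].C[C:4](C)=[CH:5]C(F)(F)F>>C[C:4]1(C)[O:8][N:3](C2CC2)[CH2:6][C@H:5]1C(F)(F)F`. The step drawn here, read from left to right, is a 1,3-dipolar cycloaddition of a nitrone to an alkene.

Take the nitrogen-bearing molecule atom by atom. N3 carries the cyclopropyl group, a double bond to C6 and a single bond to O8, and the formal charges stand as plus on N3 and minus on O8. C6 is a methylene end. In the other molecule C4 carries two methyl groups and a double bond to C5, while C5 carries the trifluoromethyl group and one hydrogen. Two bonds form: C6-C5 joins the methylene end to the carbon with the trifluoromethyl group, and O8-C4 joins the oxygen to the carbon with the two methyl groups. C6-N3 drops to a single bond. C5-C4 drops to a single bond. The product as drawn holds a new ring of five atoms. Going round it, the atoms are C4, O8, N3, C6 and C5, and the formal charges are gone. C5 is a stereocentre there, and the cyclopropyl group stays on N3.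

That much can be read from the drawing. Energies and distances have to come from the calculation. What follows is electronic energy at B3LYP-D3(BJ)/def2-SVP in the gas phase, with each barrier counted from the complex of the two partners, wherever nothing else is named. The bond orders are of Wiberg's kind, in the IAO basis and the charges are IAO charges.

The transition state of this path is endo, with the trifluoromethyl group as the reference, and the reacting atoms form a ring of five atoms in it. Where on the path does it lie? The transition state is reached at 50% of the stretch of the path in which the bonds change. How far apart are C6 and C5 there, and O8 and C4? The point at 50% of the stretch of the path in which the bonds change has an electronic energy at B3LYP-D3(BJ)/def2-SVP in the gas phase of 13.7 kcal/mol above the complex of the two partners, with 2.13 Å for C6-C5 (bond order 0.42), 2.10 Å for O8-C4 (0.35).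

How high is the barrier, then? The calculation finds a barrier that comes to 13.7 kcal/mol above the complex of the two partners, in electronic energy at B3LYP-D3(BJ)/def2-SVP in the gas phase. Beside it stands a barrier that comes to 17.4 kcal/mol above the complex of the two partners, in electronic energy at ωB97M-V/def2-TZVP//B3LYP-D3(BJ)/def2-SVP in the gas phase.

How much of their change in bond order have the two forming bonds made at that saddle point? The two forming bonds have made 40% of their change in bond order at the transition state, on average: by that measure (under 40% early, over 60% late) it is central; where it lies on the way, in per cent of the stretch, is another measure. The path runs in one stage.

What do C6-C5 and O8-C4 measure on the other side of the saddle point? The point at 98% of the stretch of the path in which the bonds change has an electronic energy at B3LYP-D3(BJ)/def2-SVP in the gas phase of 11.9 kcal/mol below the complex of the two partners, with 1.59 Å for C6-C5 (bond order 0.93), 1.58 Å for O8-C4 (0.83).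

From the point at 98% of that stretch the energy has 10.3 kcal/mol yet to fall to the minimum at the product end of the path. The step carries a -22.2 kcal/mol reaction energy between the minima at the two ends of the path, in electronic energy at B3LYP-D3(BJ)/def2-SVP in the gas phase.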